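On seeing `F/[CH:4]=[CH:7]\[O:3][CH2:5][CH:2]=[CH2:1]` beside `F[C@H:4]([CH2:1][CH:2]=[CH2:5])[CH:7]=[O:3]`, the forecaster thought of a single cyclic shift with no intermediate. The forecaster pictured six atoms sharing the change in one ring. As drawn, O3-C5 breaks and C4-C1 forms. C7-O3 rises to a double bond and C4-C7 drops to a single bond. In the allyl part, C5-C2 rises to a double bond and C2-C1 drops to a single bond. The fluorine stands on C4, the carbon that receives the new bond.

How high would the barrier be? The forecaster reasoned from the unsubstituted ether passing through a chair. It reasoned that the boat asked about here would cost extra, since the two fragments would lie eclipsed and their ends would overlap poorly. The forecaster thought the fluorine on C4 would add a mild penalty, because its pull on the electrons should dull the attacking end of the enol ether. The guessed barrier was the chair value with both penalties laid on it.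

What would the saddle point look like? The forecaster expected the carbon-oxygen bond to be stretched while the carbon-carbon contact would still be long. It reasoned that the boat would lengthen the forming bond further. The forecaster judged that each bond would be about midway in its change, so the position was guessed to be central.

Now to the optimised geometry, a boat in which the reacting atoms form a ring of six. The bond that goes starts with O3-C5 at 1.44 Å at the reactant end of the path and the saddle point has O3-C5 at 2.03 Å at the transition state. The forecast of 1.96 Å for O3-C5 came out 0.07 Å too short, which counts as a hit.

The bond that comes is the next to ask about. The same structure shows C4-C1 at 2.40 Å, and the journey ends with C4-C1 at 1.53 Å at the product end of the path. On this distance, the blind forecast of 2.28 Å for C4-C1 at the transition state came out 0.12 Å too short, which counts as a hit.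

How far have the bonds come in terms of bonding? A word on terms: by bond order is meant the Wiberg bond order in the IAO basis, by charge the IAO charge, at B3LYP-D3(BJ)/def2-SVP. In the calculation O3-C5 stands at 63% of its change in bond order at the transition state, while C4-C1 stands at 29% of its change in bond order. Against the guess that each bond would be about midway, O3-C5 has come further and C4-C1 less far. On average the two forming and breaking bonds stand at 46% of their change in bond order. As for where the saddle point lies, the blind forecast that the transition state would be central holds: the saddle point is central.

What remains is the height of the climb. The convention is this: barriers are counted from the minimum at the reactant end of the path; unless something else is named they are given in electronic energy, in the gas phase, at ωB97M-V/def2-TZVP//B3LYP-D3(BJ)/def2-SVP. From reactant to product the calculation finds a reaction energy in electronic energy between the minima at the two ends of the path at ωB97M-V/def2-TZVP//B3LYP-D3(BJ)/def2-SVP in the gas phase that comes to -19.9 kcal/mol. The functional used for the geometry itself yields a 28.6 kcal/mol barrier in electronic energy above the minimum at the reactant end of the path at B3LYP-D3(BJ)/def2-SVP in the gas phase. The reference treatment arrives at a 33.7 kcal/mol barrier in electronic energy above the minimum at the reactant end of the path at ωB97M-V/def2-TZVP//B3LYP-D3(BJ)/def2-SVP in the gas phase. The blind forecast of 35.0 kcal/mol for the barrier in electronic energy above the minimum at the reactant end of the path at ωB97M-V/def2-TZVP//B3LYP-D3(BJ)/def2-SVP in the gas phase came out 1.3 kcal/mol too high, which counts as a hit.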